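`N#CC[C:9]1=[CH:8][C@@H:6](c2ccccc2)[N:2]=[N:1][CH2:5]1>>N#CC[C:9](/[CH:8]=[CH:6]/c1ccccc1)=[CH2:5].[N:2]#[N:1]`

`FC(F)[C:9]1=[CH:8][C@@H:6](c2ccccc2)[N:2]=[N:1][CH2:5]1>>FC(F)[C:9](/[CH:8]=[CH:6]/c1ccccc1)=[CH2:5].[N:2]#[N:1]`

Read from left to right, both reactions drawn here are of one class: each is a retro-Diels-Alder loss of dinitrogen from a 3,6-dihydropyridazine to a diene.

One group separates these two structures: C9 bears a cyanomethyl group in the cyanomethyl member and a difluoromethyl group in the difluoromethyl member. The first is a methylene carrying a cyano group; the second is a single carbon carrying two fluorines and a hydrogen. Everything else in the drawings is common to both, so I can read the two reactions as one.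

Each starting material is a six-membered ring with two neighbouring nitrogens joined by a double bond. Going round the ring from N1, there is C5, a ring methylene; then C9; then C8, which bears one hydrogen and is double-bonded to C9; then C6, a stereocentre bearing a phenyl group and one hydrogen; then N2, which closes the ring back to N1.

Two bonds break, C6-N2 and C5-N1, and the two nitrogens leave as one unit. No bond forms between atoms that were apart. N1-N2 rises to a triple bond, C6-C8 rises to a double bond, C9-C5 rises to a double bond, and C8-C9 drops to a single bond.

The changed group sits on C9, which is at neither end of a breaking bond. C9 is bonded directly to C5, one end of C5-N1. The atoms of the group itself take part in none of these changes.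

The products are dinitrogen and an open-chain diene: C5 is a terminal methylene on C9, C9 keeps the changed group, and C8 and C6 share the other double bond, with the phenyl group on C6.

Every barrier below is an electronic energy in the gas phase; no structure is optimised anew for either level: the geometries are those of B3LYP-D3(BJ)/def2-SVP; gaps of 1.0 kcal/mol or less are left uncalled; the zero of both barriers is the reactant at its lowest located minimum.

At B3LYP/def2-SVP one finds a barrier of 6.1 kcal/mol for the cyanomethyl member and of 6.0 kcal/mol for the difluoromethyl member; with 0.1 kcal/mol between the two, the barriers are too close to call.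

For the cyanomethyl member the barrier at B3LYP-D3(BJ)/def2-SVP is 7.5 kcal/mol, for the difluoromethyl member it is 6.1 kcal/mol; between the two lies a gap of 1.4 kcal/mol, the difluoromethyl member being the lower.

The change from B3LYP/def2-SVP to B3LYP-D3(BJ)/def2-SVP moves the cyanomethyl member's barrier by +1.4 kcal/mol and the difluoromethyl member's by +0.1 kcal/mol; taken as the difluoromethyl member's barrier less the cyanomethyl member's, the gap is -0.1 kcal/mol at B3LYP/def2-SVP and -1.4 kcal/mol at B3LYP-D3(BJ)/def2-SVP, a move of 1.3 kcal/mol.

With 315 pairs of 253 reactions of this class counted, 0.4 kcal/mol is the median size of a barrier's move and 0.3 kcal/mol that of a gap's; eight of ten gaps move by 0.8 kcal/mol or less; of the 159 pairs whose gap is called at B3LYP/def2-SVP, the order is kept at B3LYP-D3(BJ)/def2-SVP by 128, turned round by 1 and too close to call for 30; this pair is among those counted.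

As for a further pair of this class, take the gap at B3LYP/def2-SVP as the estimate of the gap at B3LYP-D3(BJ)/def2-SVP, usually to within 0.8 kcal/mol; against a gap's 0.3 kcal/mol, a barrier's own median move is 0.4 kcal/mol: more, but not twice as much; these numbers leave aside how near either level comes to the truth.

This pair's own move of the gap, 1.3 kcal/mol, lies beyond the 0.8 kcal/mol of eight in ten; at B3LYP/def2-SVP the two are too close to call; at B3LYP-D3(BJ)/def2-SVP the difluoromethyl member has the lower barrier.

How often such an estimate holds was counted on some computed cases of the class; for further cases it may hold less often.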